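I read the groups around the reacting atoms in `N(CC)(CC)S(=O)(c1ccc(c(N(C[CH:1]=[CH2:2])C(=O)c2c3c(c([nH]2)C)C(=O)CCCC3)[c:8]1)O)=O>>C(N1C[CH:1][CH2:2][c:8]2c(ccc(O)c21)S(=O)(N(CC)CC)=O)(=O)c1c2CCCCC(c2c([nH]1)C)=O`. C8 is the ring carbon with the open valence, the radical centre. One ring neighbour of C8 carries the diethylsulfonamide group. The other ring neighbour carries the amide nitrogen. The next ring carbon along carries the hydroxyl group. The nitrogen bears the pyrrole carbonyl group and the allyl group. In that allyl group C1 is the inner alkene carbon and C2 is the terminal one. A methylene group joins C1 to the nitrogen.

In kind, the step is a closure of a six-membered ring by an aryl radical at an allyl group. One bond forms: C2-C8. C2-C1 turns into a single bond. In the product C1 is the radical centre.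

What would one expect from this? The forecaster reasoned that the aryl radical would be very reactive. It expected an early transition state with a long forming bond. The forecaster thought the tether would have to bend for C8 to reach C2. It reasoned that the twisted amide at the nitrogen would restrict ring closure. It guessed a barrier height and a length for C2-C8 from these points.

Now I turn to the geometry. The alkene in the reactant has C2-C1 measuring 1.32 Å at the path's start. Next I take C2-C8 measuring 2.38 Å in the transition structure, beside C2-C1 at 1.34 Å at the saddle point. On the forming bond, the guess of 2.32 Å for C2-C8 turned out 0.06 Å too short. The product shows C2-C8 at 1.52 Å at the product end of the path, beside C2-C1 at 1.49 Å at the product end.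

How high is the step? The zero is the starting minimum, with gas-phase electronic energy. Behind both energies and geometries stands the neural network potential OrbMol v2. I get a barrier that comes to 2.5 kcal/mol. The blind forecast of 8.0 kcal/mol for the barrier lay 5.5 kcal/mol too high. Where does the step finish? I find a reaction energy of -37.5 kcal/mol between the path's two minima. A single starting conformer stands behind the barrier. The potential imitates ωB97M-V in def2-TZVPD.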